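The isobutyl member: `CC(C)C[C@@H:3]([C:9](C)=[O:8])[SiH3:6]>>CC(C)C/[CH:3]=[C:9](\C)[O:8][SiH3:6]`

The 4-pyridyl member: `C[C:9](=[O:8])[C@@H:3](c1ccncc1)[SiH3:6]>>C/[C:9]([O:8][SiH3:6])=[CH:3]\c1ccncc1`

One class holds both reactions shown: taken from left to right as drawn, either one is a 1,3-shift of a silyl group from carbon to oxygen.

The isobutyl member and the 4-pyridyl member have the same four reacting atoms: C3, C9, O8 and Si6. On the left-hand side of each reaction stands a ketone: C9 bears a methyl group and a double bond to O8, and its neighbour C3 bears one hydrogen, the silyl group through Si6, and the group that varies. On the right-hand side stands a silyl enol ether, with the silyl group on O8 and with C3 and C9 as the two alkene carbons. Si6-O8 is the new bond of the right-hand side, and Si6-C3 is lost. C3-C9 rises to a double bond, and C9-O8 drops to a single bond. The one group changed from one member to the other is the group on C3. In the isobutyl member it is an isobutyl group, bound to C3 through its methylene carbon; in the 4-pyridyl member it is a pyridine ring, bound to C3 through the ring carbon opposite the ring nitrogen. On both sides of each reaction this group stands directly on C3, an atom whose bonds change, and next to C9.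

Lower means more negative or less positive, and a lower member is named only where the two differ by more than 1.0 kcal/mol; the level B3LYP-D3(BJ)/def2-SVP and the gas phase are common to the four reaction energies; reactants and products keep the structures optimised at B3LYP-D3(BJ)/def2-SVP, where their harmonic frequencies are computed as well; one definition serves both members: right-hand side less left-hand side, taken between the reactant and the product, each at its lowest located minimum; the conditions behind a free energy are an ideal gas at 1 atm for each molecule, and 298.15 K.

The isobutyl member has a reaction energy of -6.5 kcal/mol in electronic energy, the 4-pyridyl member one of -8.5 kcal/mol; the two differ by 2.0 kcal/mol, with the 4-pyridyl member the lower.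

In free energy, -6.1 kcal/mol is computed as the reaction energy of the isobutyl member, -7.4 kcal/mol as that of the 4-pyridyl member; the difference comes to 1.3 kcal/mol, and the lower value belongs to the 4-pyridyl member.

On paper, the 4-pyridyl member's reaction forwards and the isobutyl member's backwards add up to an exchange, whose energy is the 4-pyridyl member's reaction energy less the isobutyl member's.

As the kind of energy changes, the isobutyl member's reaction energy shifts by +0.4 kcal/mol, the 4-pyridyl member's by +1.1 kcal/mol; the difference was -2.0 kcal/mol and becomes -1.3 kcal/mol: a change of 0.7 kcal/mol.

Within the class (196 counted pairs from 185 reactions), 0.6 kcal/mol is the median size of a difference's change, 0.5 kcal/mol that of a reaction energy's shift; in eight pairs out of ten the change is 1.2 kcal/mol or less; a lower member is named in electronic energy in 145 pairs; in free energy that member stays lower in 136, gives way in none, and the call is too close in 9; the pairs counted for the class include this pair.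

Given a further pair from this class, estimate the difference in free energy by the one in electronic energy; eight times out of ten the two lie within 1.2 kcal/mol; the ranking is kept in 136 of 145 ranked pairs; for a single reaction energy the median shift, 0.5 kcal/mol, is not above the 0.6 kcal/mol by which a difference changes; the 1.2 kcal/mol reflects how the differences scatter, not how accurate the harmonic treatment is.

Held against that rule, this pair's difference changes by 0.7 kcal/mol, within the rule's 1.2 kcal/mol; in electronic energy as in free energy, the lower reaction energy belongs to the 4-pyridyl member.

How often such an estimate holds was counted on some computed cases of the class; for further cases it may hold less often.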